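Groups at the reacting atoms come straight off the drawing: `CC(C)/[CH:8]=[S+:7]/[O-:6].C/[CH:9]=[CH:1]/C(F)(F)F>>CC(C)[C@H:8]1[S:7][O:6][C@H:9](C)[C@H:1]1C(F)(F)F`. The step drawn here, read from left to right, is a 1,3-dipolar cycloaddition of a sulfine (a thiocarbonyl oxide) to an alkene.

The left-hand molecule, `CC(C)/[CH:8]=[S+:7]/[O-:6]`, carries an isopropyl group and one hydrogen on C8. C8 is double-bonded to S7, S7 carries the formal positive charge, and O6, bonded to S7, carries the formal negative charge. So the three-atom unit C8, S7, O6 has a carbon at one end and an oxygen at the other. As drawn, the isopropyl group and O6 stand trans across the C8-S7 double bond.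

The partner, `C/[CH:9]=[CH:1]/C(F)(F)F`, is an alkene with two different ends. C9 bears a methyl group and one hydrogen, C1 bears a trifluoromethyl group and one hydrogen, and the methyl and trifluoromethyl groups stand trans across the C1-C9 double bond.

The labels say which end meets which: C8 pairs with C1, the carbon bearing the trifluoromethyl group, and O6 pairs with C9, the carbon bearing the methyl group. Two bonds form, C8-C1 and O6-C9. C8-S7 drops to a single bond, and C1-C9 drops to a single bond. At the saddle point the reacting atoms form a ring of five atoms, and the transition state is exo. Endo and exo go by the alkene's methyl group here, and not by its trifluoromethyl group.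

New in the product, `CC(C)[C@H:8]1[S:7][O:6][C@H:9](C)[C@H:1]1C(F)(F)F`, is a ring of five atoms in which S7 and O6 are neighbours, with no formal charge left on either. C8 now bears the isopropyl group, C9 the methyl group and C1 the trifluoromethyl group as drawn stereocentres, each with one hydrogen.

Barriers from the separated molecules, in electronic energy, in the gas phase, on geometries optimised at B3LYP-D3(BJ)/def2-SVP. At B3LYP-D3(BJ)/def2-SVP this step's barrier is 5.5 kcal/mol, at B3LYP-D3(BJ)/def2-TZVP 16.8 kcal/mol: a move by +11.3 kcal/mol. For that change the class's median is +9.3 kcal/mol over 423 steps computed alike; eight of ten lie between +7.8 kcal/mol and +11.0 kcal/mol; this step lies over the upper end of that span. In eight of ten or more of these steps the class's median, added to the barrier at B3LYP-D3(BJ)/def2-SVP, gave the barrier at B3LYP-D3(BJ)/def2-TZVP to within 1.7 kcal/mol: on a next step of the class computed alike allow for that much. For this step the sum is 14.8 kcal/mol and the barrier at B3LYP-D3(BJ)/def2-TZVP 16.8 kcal/mol: 2.0 kcal/mol apart, outside the allowance.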